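`CN(C)C(=O)c1cccc(-[n:6]2[n:8][n:5][c:4](C)[n:1]2)c1`

Which of the bonds C4-N5, N6-N8, C4-N1 and N8-N5 have to break, and which gain order? Read them off the reaction as drawn: `CN(C)C(=O)c1cccc(-[n:6]2[n:8][n:5][c:4](C)[n:1]2)c1>>CN(C)C(=O)c1cccc([N-:6][N+:1]#[C:4]C)c1.[N:5]#[N:8]`. As drawn, from left to right, this step is a loss of dinitrogen from a 2,5-disubstituted tetrazole to a nitrile imine.

What do you have on the left? One molecule, built on a benzene ring with two substituents in a meta relationship. One substituent is a dimethylamide group, whose carbonyl carbon is bonded directly to the benzene ring. The other is the tetrazole, attached to the benzene ring through N6. Count round that five-membered ring and you meet N6, N8, N5, C4 and N1, and then N6 again. Four of its atoms are nitrogen and one is carbon.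

What sits at the reacting atoms? N6 bears the aryl group, C4 bears a methyl group, and N8, N5 and N1 carry no substituent. The dimethylamide group is a spectator as drawn: no bond in it changes.

Now the changes. How many bonds break? Two, and both are ring bonds: C4-N5 and N6-N8. Those two cuts open the ring and split it into two fragments. C4-N1 and N8-N5 stay in place, and each gains bond order.

What is new on the right? The ring is gone, and two molecules stand in its place. N8 and N5 make up dinitrogen, joined by a triple bond. The other fragment is an open chain: N6 carries the aryl group and a formal negative charge, N1 carries a formal positive charge, and C4 is triple-bonded to N1 and keeps its methyl group.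

Both barriers count from the reactant at its lowest located minimum, at B3LYP-D3(BJ)/def2-SVP, with geometries and harmonic frequencies of that level, as an ideal gas at 298.15 K and 1 atm; in this class one molecule passes through the saddle point. From electronic to Gibbs free energy a barrier adds three changes: zero-point energy, thermal enthalpy, and entropy times minus the temperature. This reaction's barrier: 38.9 kcal/mol in electronic energy, 35.3 kcal/mol in free energy; the correction is -3.6 kcal/mol. The entropy term alone comes to -0.6 kcal/mol: a single molecule keeps its translation and nearly all its rotation on the way to the saddle point. 197 reactions of the class are counted: their median correction is -4.7 kcal/mol, and four of five run from -5.0 kcal/mol to -4.1 kcal/mol; here it lies over that range. What to try on a further reaction of the class: take off 4.7 kcal/mol, allow a margin of 0.6 kcal/mol; at least four cases in five stayed inside that. What the median correction gives here, 34.2 kcal/mol, misses the computed 35.3 kcal/mol by 1.1 kcal/mol: outside the margin.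

How often such an estimate holds was counted on some computed cases of the class; for further cases it may hold less often.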